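Start with the groups around the atoms that react. In `CC[S@:3](=O)c1c(F)c(F)c(F)c(F)c1F`, sulfur S3 carries an ethyl group, an oxygen joined by a double bond, and a benzene ring with fluorine on each of its five remaining carbons. What sits at the other reacting site? In `C[C:8](=[O:9])[O:4][OH:6]` you find the oxygen pair O4 and O6: O6 bears the hydrogen H6, and O4 is joined to C8, which carries a methyl group and O9 by a double bond. Here is the step as drawn: `CC[S@:3](=O)c1c(F)c(F)c(F)c(F)c1F.C[C:8](=[O:9])[O:4][OH:6]>>CC[S@:3](=O)(c1c(F)c(F)c(F)c(F)c1F)=[O:6].C[C:8]([OH:9])=[O:4]`.

The step drawn here, read from left to right, is an oxidation of a sulfoxide to a sulfone by a peracid. The barrier is computed for the neutral sulfoxide and the neutral peracid in the gas phase, so it gives no rate, and this step alone does not show how a sulfoxide compares with its sulfide.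

How many bonds does the drawing ask you to make and break? Two form and two break. Take sulfur: S3-O6 forms and O6-O4 breaks, so O6 parts from the peracid and becomes a second doubly bonded oxygen on S3 of the sulfone `CC[S:3](=O)(=[O:6])c1c(F)c(F)c(F)c(F)c1F`. And where does H6 go? O6-H6 breaks and H6-O9 forms, which hands the hydrogen to the oxygen that was doubly bonded to C8. You still have C8 to look at: C8-O9 drops to a single bond, and O4-C8 rises to a double bond. What remains of the peracid is acetic acid, `C[C:8](=[O:4])[OH:9]`, its hydroxyl group made of O9 and the former H6.

Barriers from the separated molecules, in electronic energy, in the gas phase, on geometries optimised at B3LYP-D3(BJ)/def2-SVP. This step's barrier is 27.0 kcal/mol at M06-2X/def2-TZVP and 23.2 kcal/mol at ωB97M-V/def2-TZVP: it moves by -3.8 kcal/mol. Among the 44 steps of its class computed alike the median move is -3.4 kcal/mol; between -3.8 kcal/mol and -3.1 kcal/mol lie eight of ten: this step lies at the lower edge of that span. A next step of this class computed alike: its barrier at M06-2X/def2-TZVP plus the class's median, give or take 0.4 kcal/mol, is what to expect at ωB97M-V/def2-TZVP: it held in eight of ten or more of these steps. With nothing added this step's barriers at M06-2X/def2-TZVP and at ωB97M-V/def2-TZVP lie 3.8 kcal/mol apart; adding the median gives 23.6 kcal/mol and leaves 0.4 kcal/mol: within the allowance. This step is itself among the 44 steps counted.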